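`COC(=O)C[C@:1]12O[C@H:7]([CH:9]=[CH:4]1)[C:8](C(F)(F)F)=[C:2]2C(F)(F)F>>COC(=O)C[c:1]1o[cH:7][cH:9][cH:4]1.FC(F)(F)[C:8]#[C:2]C(F)(F)F`

`FC(F)(F)[C:8]1=[C:2](C(F)(F)F)[C@:1]2(C3OCCO3)O[C@H:7]1[CH:9]=[CH:4]2>>FC(F)(F)[C:8]#[C:2]C(F)(F)F.C1COC([c:1]2o[cH:7][cH:9][cH:4]2)O1`

As drawn, from left to right, either reaction is a retro-Diels-Alder loss of an alkyne from a 7-oxanorbornadiene to a furan.

One change separates the two structures: the group on C1. In the (methoxycarbonyl)methyl member, C1 carries a methylene that bears a methyl ester. In the 1,3-dioxolan-2-yl member, C1 carries a five-membered ring through that ring's carbon lying between its two oxygens, and this carbon also has one hydrogen.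

The rest of the drawing is shared. Each reactant is a bridged bicycle with C1 and C7 as bridgeheads. They are linked by an oxygen bridge, by the alkene carbons C4 and C9, and by the alkene carbons C2 and C8. C2 and C8 each bear a trifluoromethyl group, and C7 bears a hydrogen.

Two bonds break, C1-C2 and C7-C8, and none forms. C8-C2 rises to a triple bond. C1-C4 and C9-C7 each rise to a double bond, and C4-C9 drops to a single bond.

The changed group stands directly on C1, an atom that loses a bond, and it stays there through the reaction. Each member gives two molecules. One is a furan, its ring made of the bridge oxygen, C1, C4, C9 and C7, with the member's group on C1. The other is the alkyne of C2 and C8, identical for both members.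

No lower barrier is named where the two lie within 1.0 kcal/mol; both kinds of energy rest on the geometries computed at B3LYP-D3(BJ)/def2-SVP, and the harmonic frequencies are computed there too; either member's barrier starts from the reactant at its lowest located minimum; the level B3LYP-D3(BJ)/def2-SVP and the gas phase apply to every barrier here; the free energies are for 298.15 K, each molecule taken as an ideal gas at 1 atm.

For the (methoxycarbonyl)methyl member the barrier in electronic energy is 32.5 kcal/mol, for the 1,3-dioxolan-2-yl member it is 34.3 kcal/mol: the two lie 1.8 kcal/mol apart, and the (methoxycarbonyl)methyl member has the lower barrier.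

In free energy, the (methoxycarbonyl)methyl member has a barrier of 29.1 kcal/mol and the 1,3-dioxolan-2-yl member one of 30.9 kcal/mol: the two lie 1.8 kcal/mol apart, and the (methoxycarbonyl)methyl member has the lower barrier.

The change from electronic energy to free energy moves the (methoxycarbonyl)methyl member's barrier by -3.4 kcal/mol and the 1,3-dioxolan-2-yl member's by -3.4 kcal/mol; the gap, the 1,3-dioxolan-2-yl member's barrier less the (methoxycarbonyl)methyl member's, stays at +1.8 kcal/mol: unchanged to the tenth.

Over 202 counted pairs, made of 157 reactions of this class, the median size of a barrier's move is 3.7 kcal/mol, that of a gap's move 0.2 kcal/mol; 0.5 kcal/mol or less is the move of eight gaps in ten; among the 95 pairs with a called gap in electronic energy the order is the same in free energy for 82, the other way round for none and too close to call for 13; the count takes in this pair too.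

When a further pair of the class is taken up, the gap in electronic energy stands for the gap in free energy, give or take 0.5 kcal/mol in eight cases of ten; against a gap's 0.2 kcal/mol, a barrier's own median move is 3.7 kcal/mol: twice as much or more; how true the harmonic treatment is lies outside these numbers.

With 0.0 kcal/mol, the move of this pair's gap lies within the allowance of 0.5 kcal/mol; the pair's order holds: the (methoxycarbonyl)methyl member has the lower barrier in electronic energy and in free energy.

How often such an estimate holds was counted on some computed cases of the class; for further cases it may hold less often.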